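`C[C:5]1=[C:9](c2c(F)c(F)c(F)c(F)c2F)[CH2:4][CH:8]=[CH:11][CH2:10]1`

A methyl group on C5 and a pentafluorophenyl group on C9 sit at the two ends of one ring double bond, and each of these carbons has a methylene carbon as its other ring neighbour: C4 beside C9, C10 beside C5. The step as drawn is `C[C:5]1=[C:9](c2c(F)c(F)c(F)c(F)c2F)[CH2:4][CH:8]=[CH:11][CH2:10]1>>C[c:5]1[c:9](-c2c(F)c(F)c(F)c(F)c2F)[cH:4][cH:8][cH:11][cH:10]1.[H][H]`. As drawn, from left to right, this step is a loss of dihydrogen from a cyclohexa-1,4-diene to an arene. The ring of the reactant has six carbon atoms and two double bonds, C9-C5 and C11-C8. C4 and C10 are its two methylene carbons, and each stands between the two double bonds: C4 is bonded to C9 and C8, C10 to C5 and C11. Two ring atoms, C9 and C5, lie between C4 and C10 on one side, and two, C8 and C11, on the other. C8 and C11 each bear one hydrogen, while C5 and C9 bear none. The aryl ring on C9 carries fluorine on all five of its free positions, two of them on the carbons next to the point of attachment. Of the two hydrogens on C4, one is named H4; of the two on C10, one is named H10. Two bonds break, H4-C4 and C10-H10, and one forms, H4-H10, which joins the named hydrogens as dihydrogen. The carbon skeleton stays as drawn, and the changes within the ring are changes of bond order. C4-C9, C4-C8, C5-C10 and C10-C11, single as drawn, gain double-bond character; C9-C5 and C11-C8, double as drawn, lose part of theirs. The new ring is a benzene ring, in which C4 and C10 each retain one hydrogen, and the methyl and pentafluorophenyl groups stand on the neighbouring ring atoms C5 and C9. Both barriers count from the reactant at its lowest located minimum, at B3LYP-D3(BJ)/def2-SVP, with geometries and harmonic frequencies of that level, as an ideal gas at 298.15 K and 1 atm; in this class one molecule passes through the saddle point. Added here are the changes in zero-point energy and thermal enthalpy and the entropy term, which is minus the temperature times the change in entropy. In electronic energy 46.1 kcal/mol, in free energy 42.3 kcal/mol: this reaction's correction comes to -3.8 kcal/mol. 74 reactions counted for the class: a median correction of -4.0 kcal/mol, four in five between -4.3 kcal/mol and -3.5 kcal/mol; here it lies inside that range. Taking 4.0 kcal/mol off the electronic barrier of each of these reactions gave the one in free energy to within 0.5 kcal/mol in at least four cases in five: the margin to keep. What the median correction gives here, 42.1 kcal/mol, misses the computed 42.3 kcal/mol by 0.2 kcal/mol: inside the margin.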